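Which atoms end up joined to which in this step, and what is each molecule?

Good question, and the drawing answers it, groups at the reacting atoms included: `CC(C)c1cc[c:2](-[c:8]2[n:7][o:9][c:3](=O)[o:5]2)cc1>>CC(C)c1cc[c:2]([N:7]=[C:8]=[O:5])cc1.O=[C:3]=[O:9]`. The step drawn here, read from left to right, is a loss of carbon dioxide from a dioxazolone to an isocyanate (the Lossen type).

On the left stands a single molecule. Its benzene ring carries an isopropyl group, and the ring carbon opposite that group is C2. C2 is bonded to C8, a carbon of a second ring. That second ring has five members: two carbons, two oxygens and one nitrogen. Around it, C8 bears N7 and O5, N7 is bonded to O9, and both O9 and O5 are bonded to C3. C3 also carries a carbonyl oxygen outside the ring. None of C2, C8, N7, O9, C3 and O5 bears a hydrogen.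

On the right stand two molecules. One is the isocyanate: C2 of the benzene ring now bears N7, and N7, C8 and O5 form a chain joined by two double bonds. The other is carbon dioxide, in which C3 holds O9 and the former carbonyl oxygen by double bonds.

Between the two sides, C2-N7 forms, the new bond on the product side. C2-C8 breaks, N7-O9 breaks, and C3-O5 breaks. C2 passes from C8 to N7. C8-O5 rises to a double bond, and O9-C3 rises to a double bond.

Each reaction energy is taken between the separate, relaxed molecules of the two sides; the geometries come from B3LYP-D3(BJ)/def2-SVP and stay the same at both levels; the comparison is of electronic energies in the gas phase. This step's reaction energy is -40.3 kcal/mol at B3LYP-D3(BJ)/def2-SVP and -44.0 kcal/mol at B3LYP-D3(BJ)/def2-TZVP, a shift of -3.7 kcal/mol. Within the class, over 256 counted steps, shifts run from -4.5 kcal/mol to -3.5 kcal/mol in eight cases of ten, with a median of -3.9 kcal/mol; this step, one of those counted, lies inside that span. For a further step of this class, take 3.9 kcal/mol off the value at B3LYP-D3(BJ)/def2-SVP, and the result estimates that step's reaction energy at B3LYP-D3(BJ)/def2-TZVP, give or take 0.6 kcal/mol, that span's farthest reach from its median; the margin is on the shift between the two levels alone, not on how accurate either level is. This step by the rule: -40.3 kcal/mol less 3.9 kcal/mol comes to -44.2 kcal/mol; the value computed at B3LYP-D3(BJ)/def2-TZVP is -44.0 kcal/mol, 0.2 kcal/mol away, inside the margin.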